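Four bonds carry `[CH3:4][OH:6].N#CC/[N:2]=[CH:9]/c1ccccc1>>[CH2:4]=[O:6].N#CC[NH:2][CH2:9]c1ccccc1`: H4-C9 and H6-N2 form, H4-C4 and O6-H6 break. Alongside them, C4-O6 rises to a double bond and C9-N2 drops to a single bond. Methanol hands over two of its hydrogens in the same step, and formaldehyde comes away.

The one thing I change is the group on N2. Here it is cyanomethyl; the other partner, `CCC/[N:2]=[CH:9]/c1ccccc1`, carries propyl in that spot. The group sits directly on a reacting atom, the nitrogen where H6-N2 forms, and that nitrogen is bonded to C9, where H4-C9 forms. The cyano group itself stands one carbon out from N2 and has no bond on the list of changes.

What does swapping propyl for cyanomethyl do to the barrier? At the transition state, how far has each bond come in each member? And where does the step end?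

What follows is electronic energy at ωB97M-V/def2-TZVP on geometries from B3LYP-D3(BJ)/def2-SVP in the gas phase wherever nothing else is named, with each barrier counted from the separated molecules. On the swap itself, from the propyl member to the cyanomethyl member the barrier in electronic energy above the separated molecules at ωB97M-V/def2-TZVP//B3LYP-D3(BJ)/def2-SVP in the gas phase goes up by 1.2 kcal/mol, from 30.8 kcal/mol to 32.0 kcal/mol.

Now the transition states, bond by bond. Bond orders are Wiberg bond orders in the IAO basis and charges are IAO charges, at B3LYP-D3(BJ)/def2-SVP. The group stands on N2. The bond to look at now is H6-N2. Set beside the other new bond, H6-N2 is further along than H4-C9 at the transition state of the cyanomethyl member, and at the transition state of the propyl member, H6-N2 is further along than H4-C9.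

H6 is on its way from O6 to N2. The bond it gives up is O6-H6. O6-H6 and H6-N2 are about equally far along at the transition state of the cyanomethyl member, and at the transition state of the propyl member, O6-H6 and H6-N2 are about equally far along.

H4 is the other hydrogen in transit, between C4 and C9. At the transition state of the cyanomethyl member, H4-C4 and H4-C9 are about equally far along, and at the transition state of the propyl member, H4-C4 and H4-C9 are about equally far along. On the methanol side, at the transition state of the cyanomethyl member, H4-C4 is less advanced than O6-H6, and at the transition state of the propyl member, H4-C4 is less advanced than O6-H6.

Now the two members side by side. The two members are about the same in the mean share of their change in bond order that the four forming and breaking bonds have made, the charge on H4, the charge on C4, the charge on H6, the charge on C9, the charge on N2 and the synchronicity, all at the transition state. The transition state is central in both members. One atom remains to check: O6, the oxygen that gives up H6. The charge on O6 at the transition state of the propyl member, -0.53 e, is more negative than that at the transition state of the cyanomethyl member, -0.50 e.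

Where does the step end? The reaction energy in electronic energy between the separate, relaxed molecules of the two sides at ωB97M-V/def2-TZVP//B3LYP-D3(BJ)/def2-SVP in the gas phase for the propyl member, 4.0 kcal/mol, is higher than that for the cyanomethyl member, 1.3 kcal/mol.

Read at the level used for the geometries, the barrier in electronic energy above the separated molecules at B3LYP-D3(BJ)/def2-SVP in the gas phase for the propyl member, 20.5 kcal/mol, is lower than that for the cyanomethyl member, 21.6 kcal/mol.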